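`Clc1cccc(/[N:6]=[CH:8]/[O:4][c:3]2ccccc2)c1`

Notes to self, so I can rebuild this later. Start with what sits on the reacting atoms. N6 carries a ring with a chlorine meta to it and is double-bonded to C8. C8 bears one hydrogen and is single-bonded to O4. O4 carries a plain phenyl ring through its ipso carbon C3, and that ring has no other substituent. The reaction as drawn: `Clc1cccc(/[N:6]=[CH:8]/[O:4][c:3]2ccccc2)c1>>Clc1cccc([N:6]([CH:8]=[O:4])[c:3]2ccccc2)c1`.

The step drawn here, read from left to right, is a Chapman rearrangement.

Reading the two sides, C3-N6 forms and C3-O4 breaks. O4-C8 rises to a double bond and C8-N6 drops to a single bond.

What would one expect from the structures alone? N6 would act as the nucleophile and C3 as the electrophile. The forecaster reasoned that attack on an unactivated ring carbon would cost a lot. It thought the ring would have to give up part of its stabilisation and take on negative charge at C3. The chlorine was expected to make N6 a poorer nucleophile and push the barrier up. The forecaster argued that the attack would be substitution-like, so C3-N6 should form substantially before C3-O4 had broken much. The forecaster pictured C3 bridging N6 and O4 roughly midway, and it judged that transition state central. The forecaster concluded that there would be one transition state and no intermediate, and so a path in a single stage.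

Conventions for the rest of these notes: unless something else is named, an energy here is an electronic energy at B3LYP-D3(BJ)/def2-SVP in the gas phase, and a barrier is counted from the minimum at the reactant end of the path. Also, by bond order is meant the Wiberg bond order in the IAO basis, by charge the IAO charge.

Now follow the path, watching C3 and its two bonds. 23% into the stretch of the path in which the bonds change, the electronic energy at B3LYP-D3(BJ)/def2-SVP in the gas phase stands at 35.7 kcal/mol above the minimum at the reactant end of the path; C3-N6 is 2.07 Å long (bond order 0.19), C3-O4 is 1.60 Å long (0.78).

Where does the transition state lie? The transition state comes at 44% of the stretch of the path in which the bonds change. The blind forecast that the transition state would be central holds: the two forming and breaking bonds have made 47% of their change in bond order at the transition state, on average: by that measure (under 40% early, over 60% late) it is central; where it lies on the way, in per cent of the stretch, is another measure.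

How do C3-N6 and C3-O4 compare at that point? At the transition state, C3-O4 and C3-N6 are about equally far along. C3-N6 reaches half of its change at 47% of the stretch of the path in which the bonds change, and C3-O4 reaches half of its change at 45% of that stretch. The blind forecast that C3-N6 would change before C3-O4 along the path stays open: the calculation does not settle it.

Next, the height of the saddle point. With the single-point energies on top of the geometry, the calculation gives a 46.6 kcal/mol barrier in electronic energy above the minimum at the reactant end of the path at ωB97M-V/def2-TZVP//B3LYP-D3(BJ)/def2-SVP in the gas phase. The path's own figure is a 44.7 kcal/mol barrier in electronic energy above the minimum at the reactant end of the path at B3LYP-D3(BJ)/def2-SVP in the gas phase. The blind forecast of 40.0 kcal/mol for the barrier in electronic energy above the minimum at the reactant end of the path at B3LYP-D3(BJ)/def2-SVP in the gas phase was 4.7 kcal/mol too low.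

One more stop, for C3-N6 and C3-O4 again: 51% into the stretch of the path in which the bonds change, the electronic energy at B3LYP-D3(BJ)/def2-SVP in the gas phase stands at 43.4 kcal/mol above the minimum at the reactant end of the path; C3-N6 is 1.87 Å long (bond order 0.57), C3-O4 is 1.88 Å long (0.38). At 51% of that stretch the path is not yet at its end: the energy there lies 60.7 kcal/mol above the minimum at the product end of the path. The step comes with a -17.3 kcal/mol reaction energy in electronic energy between the minima at the two ends of the path at B3LYP-D3(BJ)/def2-SVP in the gas phase.

How many stages does the path have? The blind forecast that the path would run in one stage holds: the path has a single stage.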